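The bonds to break in `COC(=O)O[C:6]1=[C:8](C(F)(F)F)[CH2:2][O:5][C:9](=O)[CH2:7]1>>COC(=O)O[C:6]([C:8](C(F)(F)F)=[CH2:2])=[CH2:7].O=[C:9]=[O:5]` are C7-C9 and C2-O5. As drawn, from left to right, this step is a retro-hetero-Diels-Alder loss of carbon dioxide from a 3,6-dihydro-2-pyranone to a diene. The left side is a single molecule, a six-membered cyclic ester with one oxygen in the ring and one carbon-carbon double bond in the ring. Starting from the ester carbon C9, the ring runs through the methylene carbon C7 to C6, on to C8, then to the methylene carbon C2, and closes through the ring oxygen O5 back to C9. C6 and C8 are the two ends of the ring double bond. C6 carries an oxygen that links it to a methyl carbonate group, and C8 carries the trifluoromethyl group. C9 also carries a carbonyl oxygen outside the ring. The right side holds two separate molecules. One is an open-chain diene with C7 and C2 as its methylene ends and C6 and C8 as its inner carbons. The other is carbon dioxide, built from C9, O5 and the former carbonyl oxygen. No pair of atoms is newly joined on the product side: every bond there links atoms already bonded on the left. Three existing links gain order, as drawn: C7-C6 rises to a double bond, C8-C2 rises to a double bond, and O5-C9 rises to a double bond. C6-C8 drops to a single bond. All energies are electronic energies in the gas phase; the two levels differ in how the energy is computed, not in the structures: the geometries are those of B3LYP-D3(BJ)/def2-SVP; a reaction energy is the difference between the separate, relaxed molecules of the two sides. This step's reaction energy is -2.1 kcal/mol at B3LYP/def2-SVP and 2.2 kcal/mol at B3LYP-D3(BJ)/def2-SVP: the reaction energy shifts by +4.3 kcal/mol; the reaction energy's sign turns between the two levels. Among the 492 steps counted for this class, shifts run from +3.6 kcal/mol to +5.9 kcal/mol in eight cases of ten, with a median of +4.3 kcal/mol; this step, one of those counted, lies inside that span. As to a further step of the class, add 4.3 kcal/mol to its reaction energy at B3LYP/def2-SVP to estimate the one at B3LYP-D3(BJ)/def2-SVP; 1.6 kcal/mol is the margin, as far as that span reaches from the median; that margin is on the change of level alone. On this step -2.1 kcal/mol plus 4.3 kcal/mol gives 2.2 kcal/mol, which is the value computed at B3LYP-D3(BJ)/def2-SVP to the tenth.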